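Question: how high is the barrier of this step, and from what, and in which kind of energy, is that height counted? In `Clc1cccc([C:4]#[N+:6][O-:5])c1.CCO[C:8]#[CH:2]>>CCO[c:8]1[c:4](-c2cccc(Cl)c2)[n:6][o:5][cH:2]1`, an ethoxy group sits on C8 of the alkyne and a hydrogen sits on C2, its other end. The chlorophenyl ring sits on C4 of the other partner, next to N6 with its positive formal charge, and O5 carries the negative formal charge. The bonds C4-C8 and O5-C2 form, and these close a ring of five atoms.

The step drawn here, read from left to right, is a 1,3-dipolar cycloaddition of a nitrile oxide to an alkyne.

The forecaster reasoned that the ethoxy group on C8 would push electron density onto C2. It reasoned that this would make C2 the nucleophilic end and leave C8 comparatively electron-poor. The forecaster thought that C4 would be the electrophilic end of its partner. It reasoned that the matched pairing would join C4 to C2 and O5 to C8. The forecaster expected the pairing drawn here to be a mismatch and to cost more than the matched one. It thought that the chlorophenyl ring on C4 would also work against this pairing. The forecaster reasoned that two pi systems giving way to two new sigma bonds and a new ring should carry the reaction energy downhill.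

The setting, unless another is named: electronic energy, ωB97M-V/def2-TZVP//B3LYP-D3(BJ)/def2-SVP, the gas phase, with a barrier measured from the separated molecules.

The calculation finds a 15.8 kcal/mol barrier above the separated molecules, in electronic energy at ωB97M-V/def2-TZVP//B3LYP-D3(BJ)/def2-SVP in the gas phase. The blind forecast of 15.5 kcal/mol for the barrier in electronic energy above the separated molecules at ωB97M-V/def2-TZVP//B3LYP-D3(BJ)/def2-SVP in the gas phase came out 0.3 kcal/mol too low, which counts as a hit.

Now the kinds of energy, one after the other. The first move brings a 16.2 kcal/mol barrier above the separated molecules, in electronic energy with zero-point energy at ωB97M-V/def2-TZVP//B3LYP-D3(BJ)/def2-SVP in the gas phase. The next kind of energy gives a 15.9 kcal/mol barrier above the separated molecules, in enthalpy at ωB97M-V/def2-TZVP//B3LYP-D3(BJ)/def2-SVP in the gas phase.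

The free energy of activation is the difference in Gibbs free energy between the transition state and the starting point, the quantity that enters the rate of the step. The harmonic treatment gives a 28.4 kcal/mol barrier above the separated molecules, in free energy (harmonic, 1 atm) at ωB97M-V/def2-TZVP//B3LYP-D3(BJ)/def2-SVP in the gas phase. The other treatment of the low modes then gives a 29.6 kcal/mol barrier above the separated molecules, in free energy (low modes after Grimme, 1 atm) at ωB97M-V/def2-TZVP//B3LYP-D3(BJ)/def2-SVP in the gas phase. The standard state is the last thing to vary, and the harmonic treatment there yields a 26.5 kcal/mol barrier above the separated molecules, in free energy (harmonic, 1 M) at ωB97M-V/def2-TZVP//B3LYP-D3(BJ)/def2-SVP in the gas phase. The same standard state with the other treatment of the low modes comes to a 27.7 kcal/mol barrier above the separated molecules, in free energy (low modes after Grimme, 1 M) at ωB97M-V/def2-TZVP//B3LYP-D3(BJ)/def2-SVP in the gas phase.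

The count can also begin elsewhere. From the second zero the calculation has a 21.5 kcal/mol barrier above the complex of the two partners, in electronic energy at ωB97M-V/def2-TZVP//B3LYP-D3(BJ)/def2-SVP in the gas phase. The free energy from that zero stands at a 23.2 kcal/mol barrier above the complex of the two partners, in free energy (harmonic, 1 M) at ωB97M-V/def2-TZVP//B3LYP-D3(BJ)/def2-SVP in the gas phase. Counted from the complex of the two partners the barrier in electronic energy at B3LYP-D3(BJ)/def2-SVP in the gas phase is 8.3 kcal/mol higher than counted from the separated molecules. The depth of the complex is no sharp number here: in a double-zeta basis close partners borrow each other's basis functions, and that lowers both the complex and the transition state by a few kcal/mol against the separated molecules.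

What remains is where the step leads. The step has a reaction energy of -81.0 kcal/mol between the minima at the two ends of the path, in electronic energy at ωB97M-V/def2-TZVP//B3LYP-D3(BJ)/def2-SVP in the gas phase. It also shows a reaction energy of -75.8 kcal/mol between the minima at the two ends of the path, in electronic energy at B3LYP-D3(BJ)/def2-SVP in the gas phase. The two sides have a reaction energy of -88.0 kcal/mol between the separate, relaxed molecules of the two sides, in electronic energy at ωB97M-V/def2-TZVP//B3LYP-D3(BJ)/def2-SVP in the gas phase. The blind forecast of -77.0 kcal/mol for the reaction energy in electronic energy between the separate, relaxed molecules of the two sides at ωB97M-V/def2-TZVP//B3LYP-D3(BJ)/def2-SVP in the gas phase came out 11.0 kcal/mol too high.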